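Let us start with what stands on the board: the furan `CO[c:6]1[cH:1][cH:5]o[cH:7]1` and the aldehyde `Brc1ccc(C[CH:3]=[O:4])cc1`. The methoxy group sits on C6. C6 is joined to C7 and to C1, and C7 and C5 are the two ring carbons bonded to the ring oxygen. On the aldehyde, C3 carries O4 and a methylene, and that methylene carries the 4-bromophenyl group. The reaction as drawn is `CO[c:6]1[cH:1][cH:5]o[cH:7]1.Brc1ccc(C[CH:3]=[O:4])cc1>>CO[C:6]1=[CH:1][C@H:5]2O[C@@H:7]1[C@@H:3](Cc1ccc(Br)cc1)[O:4]2`. We see two bonds form, C7-C3 and C5-O4. C3-O4 drops to a single bond, and C6-C1 rises to a double bond.

Now we make the one change. The furan stays, and the aldehyde becomes `FC[CH:3]=[O:4]`, the partner of the fluoro member. A fluorine takes the place of the 4-bromophenyl group on the methylene. The changed group stands on no atom that forms a bond. It stands on the atom next to C3, and C3 is the carbon that takes the new bond to C7.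

What should that do to the barrier? The forecaster reasoned that a fluorine would pull electron density inductively through one saturated carbon into the carbonyl. It expected this to make C3 a better acceptor for C7. The forecaster judged that the 4-bromophenyl group would have a weaker inductive pull, with its ring held apart from the carbonyl by a saturated carbon. The forecaster concluded that the fluoro member should have the lower barrier, and it guessed a figure for the gap.

The setting, unless another is named: electronic energy, ωB97M-V/def2-TZVP//B3LYP-D3(BJ)/def2-SVP, the gas phase, with a barrier measured from the separated molecules. The blind forecast that the fluoro member would have the lower barrier holds: the barrier in electronic energy above the separated molecules at ωB97M-V/def2-TZVP//B3LYP-D3(BJ)/def2-SVP in the gas phase for the fluoro member, 15.9 kcal/mol, is lower than that for the 4-bromophenyl member, 17.8 kcal/mol. As for the size of the difference, the blind forecast of 2.0 kcal/mol for the gap by which the fluoro member would lie below the other, both barriers taken in electronic energy above the separated molecules at ωB97M-V/def2-TZVP//B3LYP-D3(BJ)/def2-SVP in the gas phase, came out 0.1 kcal/mol too large, which counts as a hit. In the calculation, the barrier in electronic energy above the separated molecules at ωB97M-V/def2-TZVP//B3LYP-D3(BJ)/def2-SVP in the gas phase of the 4-bromophenyl member lies 1.9 kcal/mol above that of the fluoro member.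

We turn to the transition state of each member. In each, the reacting atoms form a ring of six atoms, endo. By bond order is meant the Wiberg bond order in the IAO basis, at B3LYP-D3(BJ)/def2-SVP. The changed group stands next to C3. The bond to ask about next is C7-C3, then C5-O4. At the transition state of the fluoro member, C7-C3 is further along than C5-O4. At the transition state of the 4-bromophenyl member, C5-O4 is less advanced than C7-C3.

Now the lengths of those two bonds, and how evenly they change. The two members are about the same in the C7-C3 distance, the C5-O4 distance, the mean share of their change in bond order that the two forming bonds have made and the synchronicity, all at the transition state.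

Where on the path does each saddle point stand? The transition state is central in both members.

Where does the step end, with the two sides relaxed and apart? The reaction energy in electronic energy between the separate, relaxed molecules of the two sides at ωB97M-V/def2-TZVP//B3LYP-D3(BJ)/def2-SVP in the gas phase for the fluoro member, -6.9 kcal/mol, and that for the 4-bromophenyl member, -6.3 kcal/mol, are about the same.

And the barriers at the level of the geometries themselves? The barrier in electronic energy above the separated molecules at B3LYP-D3(BJ)/def2-SVP in the gas phase for the 4-bromophenyl member, 15.3 kcal/mol, is higher than that for the fluoro member, 12.6 kcal/mol.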